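A: `C[CH:11](C)[N+:10](N[O-:4])=[O:12]>>C[CH:11](C)[O:4]N[N:10]=[O:12]` is the first reaction. In it C11-O4 forms and C11-N10 breaks, one bond made and one lost. `C[N:8]=[N+:7]=[N-:1].C=[C:13](C)[NH2:9]>>C=[C:13](C)[N:8](C)/[N:7]=[N:1]\[NH2:9]` is the second reaction. In it N9-N1 and N8-C13 form and C13-N9 breaks, two bonds made and one lost.

B: Start with C11 and what it carries.

A: C11 is the central carbon of an isopropyl group, with two methyl groups and one hydrogen on it. In `C[CH:11](C)[N+:10](N[O-:4])=[O:12]` that group stands on N10, a nitrogen with a formal positive charge. N10 also holds O12 by a double bond and is joined to a second nitrogen, unlabelled, which bears one hydrogen. The unlabelled nitrogen carries O4, an oxygen with a formal negative charge.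

B: N10 and O4 are then the two ends of a three-atom chain, with the unlabelled nitrogen between them.

A: Yes, and the isopropyl group goes from one end of the chain to the other. In `C[CH:11](C)[O:4]N[N:10]=[O:12]` C11 is bonded to O4, O4 to the unlabelled nitrogen, and that nitrogen to N10. N10 now ends the chain with O12 on it, a nitroso group. Both formal charges of the reactant are gone, and the molecule that results has no charged atom. What is new at the end is an isopropoxy group on the nitrogen that bears the hydrogen, with the nitroso group on that same nitrogen.

B: N10-O12 is drawn double on both sides of the arrow, and the hydrogen on the middle nitrogen keeps its place.

A: Right, and the two methyl groups on C11 travel with it. In the drawings the one rearrangement is the move of the isopropyl group: one molecule goes in, one comes out.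

B: Now N9 in the second reaction, and the carbon that holds it.

A: `C=[C:13](C)[NH2:9]` is a small alkene with an amino group. N9 is that amino group, with two hydrogens, and it stands on C13. C13 also bears a methyl group and a methylene end, joined through a carbon-carbon double bond. Its partner is methyl azide, `C[N:8]=[N+:7]=[N-:1]`: N8 carries the methyl group, N7 is the middle nitrogen with a formal positive charge, and N1 is the end nitrogen with a formal negative charge.

B: C13 gives up N9 and takes N8 in its place.

A: And N9 comes to stand on N1, the end nitrogen of the azide. In `C=[C:13](C)[N:8](C)/[N:7]=[N:1]\[NH2:9]` four nitrogens stand in a row: N9, N1, N7, N8. N8 holds its methyl group and C13. N8-N7 drops to a single bond. The formal charges of the azide are gone. The amino group is still an amino group, now on nitrogen, and C13 keeps its double bond to the methylene end.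

B: Name the atoms in the ring at the saddle point of the second reaction.

A: N8, N7, N1, N9 and C13: the reacting atoms form a ring of five atoms.

B: Set the two carbons that change partners side by side.

A: They are alike in one move: a carbon parts from a nitrogen and takes up a new neighbour. C11 trades N10 for O4. C13 trades N9 for N8. Each reaction also ends in one molecule with no formal charge. The atoms differ: the first reaction has two oxygens in its chain of heteroatoms, the second has none, and its alkene end has no counterpart in the isopropyl group.

B: Count what stands on the left of each arrow.

A: Counting the molecules that go in, the second reaction starts from two molecules, the first reaction from one; in neither is a hydrogen among the atoms whose bonds form or break.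

B: Keep the count of molecules in view, and go on to the calculation for the isopropyl group and the amino group.

A: The first reaction's barriers are counted from the minimum at the reactant end of the path, the second's from the separated molecules; all stand at ωB97M-V/def2-TZVP on geometries from B3LYP-D3(BJ)/def2-SVP in the gas phase. Zero-point and thermal terms come from a frequency calculation at B3LYP-D3(BJ)/def2-SVP, at 298.15 K. From electronic energy to free energy, the first reaction's barrier in kcal/mol reads 50.5 (electronic energy), 47.6 (zero-point energy added), 47.9 (enthalpy), 45.9 (free energy, harmonic, 1 atm), 46.7 (free energy, low modes after Grimme, 1 M). From electronic energy to free energy, the second reaction's barrier in kcal/mol reads 52.4 (electronic energy), 53.9 (zero-point energy added), 52.8 (enthalpy), 67.1 (free energy, harmonic, 1 atm), 65.2 (free energy, low modes after Grimme, 1 M).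

B: Methyl azide and the amino compound meet as two molecules; the isopropyl compound goes in alone.

A: Moving the standard state from 1 atm to 1 M lowers the free-energy barrier by 1.9 kcal/mol at 298.15 K (RT ln 24.46) where two molecules become one saddle point, as in the second reaction, and leaves it as it is where one species goes in, as in the first reaction. Apart from the standard state, the last step moves the first reaction's barrier by +0.8 and the second's by 0.0 kcal/mol: the low modes' treatment after Grimme.

B: Now set the move of the isopropyl group beside the move of the amino group.

A: For the shift along the three-atom chain and the building of the row of four nitrogens, in electronic energy the second reaction's barrier is the higher by 1.9 kcal/mol, in free energy (low modes after Grimme, 1 M) by 18.5 kcal/mol: the gap has grown by 16.6 kcal/mol.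

B: Back to the isopropyl chain and the row of four nitrogens.

A: Step by step, the first reaction's barrier less the second's changes by -4.4 with zero-point energy, by +1.4 on the way to enthalpy, by -16.3 on the way to free energy and by +2.7 kcal/mol in the last step: together -16.6 kcal/mol, from -1.9 kcal/mol in electronic energy to -18.5 kcal/mol in free energy (low modes after Grimme, 1 M); a plus raises the first reaction's barrier against the second's. The largest of the four parts is that of the step to free energy; what the step to free energy gives, the last step takes back in part.

B: Stay with the single reactant of the isopropyl shift and the azide with its amino partner.

A: Looking at the one molecule on the left of the first arrow and the two on the left of the second, going from enthalpy to free energy (harmonic, 1 atm) moves the second reaction's barrier by +14.3 and the first reaction's by -2.0 kcal/mol: the second reaction's step is the higher by 16.3 kcal/mol.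

B: The isopropyl compound is one molecule that is still one structure at its saddle point.

A: The first reaction's step from enthalpy to free energy (harmonic, 1 atm), -2.0 kcal/mol, by its parts: 0.0 from translation, -0.1 from rotation, -1.9 kcal/mol from vibrations.

B: Methyl azide and the amino compound are two molecules that are one structure at the saddle point.

A: Of the second reaction's step of +14.3 kcal/mol from enthalpy to free energy (harmonic, 1 atm), translation gives +10.7, rotation +5.7, the vibrations -2.1 kcal/mol.

B: N9-N1 and N8-C13 are the new bonds that tie those two molecules into one.

A: Next to the isopropyl shift, where one molecule goes in, translation and rotation, the motion of whole molecules, move the second reaction's barrier by +16.4 and the first reaction's by -0.1 kcal/mol: in the second reaction the vibrations give back a part of what the lost motion costs. For our pair, two molecules in one reaction and one molecule in the other, the step from enthalpy to free energy is the higher for the reaction from two molecules, as in 100 of 100 pairs of this kind. Where two molecules must meet, the saddle point has less freedom of motion than the separate molecules; the entropy lost, times the temperature, adds to the free-energy barrier.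

B: Now each reaction alone, the isopropyl group on one side and the amino group on the other.

A: Taking the shift along the chain and the building of the nitrogen row one at a time, the step that moves the barrier most is the step from electronic energy to electronic energy with zero-point energy in the first reaction (-2.9 kcal/mol) and the step from enthalpy to free energy (harmonic, 1 atm) in the second (+14.3 kcal/mol).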